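How high is the barrier for this step, and how far does it shift with what surrounds the molecule: `O=[C:1]1[CH2:5][C:2](c2ccc(F)cc2)=[CH:6][CH2:3][O:7]1>>O=[C:1]=[O:7].Fc1ccc([C:2](=[CH2:5])[CH:6]=[CH2:3])cc1`?

Start with the bonds, reading them straight off the drawing. Two bonds have to break: C1-C5 and C3-O7. No pair of atoms that stands apart in the reactant ends up joined, so no new connection is made. What is made sits on links already there: C2-C5 rises to a double bond, C3-C6 rises to a double bond and C1-O7 rises to a double bond, while C2-C6 drops to a single bond.

Now look at where these atoms stand. The reactant is a six-membered ring. Walk round it from the carbonyl carbon C1: next comes the methylene carbon C5, then C2, which carries the para-fluorophenyl group, then C6, the one ring carbon with a single hydrogen, then the methylene carbon C3, then the ring oxygen O7, which is bonded back to C1. C2 and C6 share the only double bond of the ring. C1 also carries the carbonyl oxygen, which stays on it throughout. So every one of the six ring bonds changes in this step, four by order and two by breaking.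

Follow the atoms to the products. C1 leaves with O7 and the carbonyl oxygen as carbon dioxide. The other four ring atoms stay in one chain, C5, C2, C6 and C3, and make up the diene, with a methylene end at C5 and another at C3. The fluorophenyl group stays on C2, an inner carbon of that diene.

No structure was relaxed in a solvent: each number there rests on single points at the gas-phase geometries and is set against the gas phase; energies are electronic, at B3LYP-D3(BJ)/def2-SVP, the barrier counted from the minimum at the reactant end of the path; 0.5 kcal/mol or less counts as about the same.

The calculation gives this step a barrier of 38.4 kcal/mol in the gas phase.

The conductor-like model lowers the barrier by 3.5 kcal/mol in acetonitrile and lowers it by 1.8 kcal/mol in toluene.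

SMD lowers the barrier by 2.5 kcal/mol in acetonitrile and lowers it by 1.0 kcal/mol in toluene.

Between the conductor-like model and SMD the barrier differs most for acetonitrile: by 1.0 kcal/mol, SMD's being the higher.

The charges are IAO charges.

The labelled atoms are the ring atoms as drawn, C1, C5, C2, C6, C3 and O7; at them C1-C5 and C3-O7 break, C2-C5, C3-C6 and C1-O7 each rises to a double bond, and C2-C6 drops to a single bond.

The labelled atoms bear 0.27 e more charge, whatever its sign, at the transition state than at the reactant end of the path.

Of every 100 steps computed alike whose labelled atoms bear over 0.10 e more charge, signs aside, at the transition state, acetonitrile in the conductor-like model lowers the barrier in 64, leaves it about the same in 20 and raises it in 16: this step is one of the 64 with the lower barrier; in SMD acetonitrile lowers this step's barrier.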